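`C[C:5](=[O:4])[C:3](c1ccccn1)=[C:1]=[O:7].C[CH:9]=[O:8]>>C[C:5]1=[C:3](c2ccccn2)[C:1](=[O:7])[O:8][C@H:9](C)[O:4]1`

`CC(C)C[C:3]([C:5](C)=[O:4])=[C:1]=[O:7].C[CH:9]=[O:8]>>CC(C)C[C:3]1=[C:5](C)[O:4][C@@H:9](C)[O:8][C:1]1=[O:7]`

The pair shown is made of two reactions of a single class: from left to right as drawn, a [4+2] cycloaddition of an alpha-oxoketene with a carbonyl compound to a 1,3-dioxin-4-one each time. The 2-pyridyl member and the isobutyl member share one frame of reacting atoms. The left-hand side of each holds two separate molecules. One is acetaldehyde, with C9 as its carbonyl carbon and O8 as its carbonyl oxygen. The other is an alpha-oxoketene, in which C3 carries an acetyl group, with carbonyl carbon C5 and carbonyl oxygen O4, and forms the ketene unit with C1 and O7. The right-hand side of each holds one molecule with a six-membered ring. Its ring atoms, in order, are C5, C3, C1, O8, C9 and O4. Two bonds are new on the right-hand side: O4-C9 forms and C1-O8 forms. O4-C5 drops to a single bond, C3-C1 drops to a single bond, and C9-O8 drops to a single bond. C5-C3 rises to a double bond. The one group that is changed stands on C3: a 2-pyridyl group in the 2-pyridyl member, joined through the ring carbon next to its nitrogen, and an isobutyl group in the isobutyl member, joined through its methylene carbon. On the left-hand side this group sits directly on C3, an atom of the ketene unit whose bonds change. On the right-hand side it sits on the same atom, now a ring carbon.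

For both members the reaction energy is taken between the separate, relaxed molecules of the two sides, right-hand side less left-hand side; lower means further towards the negative; at 1.0 kcal/mol or less apart, two reaction energies are too close to call; the reaction energies compared are electronic ones, for the gas phase; at neither level is a structure relaxed again: reactants and products stand as optimised at B3LYP-D3(BJ)/def2-SVP. At M06-2X/def2-TZVP the reaction energy of the 2-pyridyl member is -33.4 kcal/mol and that of the isobutyl member -35.0 kcal/mol: a difference of 1.6 kcal/mol, and the isobutyl member lies lower. For the reaction energy at ωB97M-V/def2-TZVP the calculation returns -31.5 kcal/mol for the 2-pyridyl member and -33.7 kcal/mol for the isobutyl member: the isobutyl member is lower in reaction energy by 2.2 kcal/mol. The isobutyl member's reaction energy less the 2-pyridyl member's equals the energy of an exchange on paper, in which the isobutyl member's reaction runs forwards and the 2-pyridyl member's backwards. The step from M06-2X/def2-TZVP to ωB97M-V/def2-TZVP changes the reaction energy of the 2-pyridyl member by +1.9 kcal/mol and that of the isobutyl member by +1.3 kcal/mol; with its sign, the difference is -1.6 kcal/mol before and -2.2 kcal/mol after the change, 0.6 kcal/mol apart. The count for this class covers 824 pairs built from 468 reactions: one reaction energy shifts by 1.9 kcal/mol and a pair's difference by 0.3 kcal/mol (median sizes); in eight pairs out of ten the difference changes by 0.5 kcal/mol at most; of 567 pairs with a lower member at M06-2X/def2-TZVP, that member is still the lower at ωB97M-V/def2-TZVP in 527, the other one in none, and the call is too close in 40; this pair is part of that count. On a further pair from this class, take the difference as it stands at M06-2X/def2-TZVP and use that value at ωB97M-V/def2-TZVP: eight pairs out of ten stay within 0.5 kcal/mol; the lower member stays the lower in 527 of 567 pairs that can be ranked; for a single reaction energy the median shift is 1.9 kcal/mol, two times the difference's 0.3 kcal/mol or more; the accuracy of either level is not what these counts test. For this pair the rule is off by 0.6 kcal/mol, a miss outside the 0.5 kcal/mol that covers eight pairs in ten; the isobutyl member stays the lower member, at M06-2X/def2-TZVP and at ωB97M-V/def2-TZVP.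

How often such an estimate holds was counted on some computed cases of the class; for further cases it may hold less often.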